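Which number do I quote as the barrier of this hydrogen shift?

Start with the drawing: `C[N+:5](=[CH2:8])[CH-:3]/[CH:1]=[C:10](/c1cccc(F)c1)[CH3:2]>>C[N:5]([CH3:8])/[CH:3]=[CH:1]\[C:10](c1cccc(F)c1)=[CH2:2]`. On the left, C10 carries the methyl carbon C2 and a fluorinated phenyl ring, and it is double-bonded to C1. C3 sits next to C1 and bears the formal minus charge. N5 bears the formal plus charge, a methyl group, and the methylene carbon C8, which is joined to it by a double bond. H2 is one of the three hydrogens on C2. On the right, the former H2 stands on C8, so N5 carries two methyl groups, and C2 is a methylene end.

The step drawn here, read from left to right, is a [1,6] shift of hydrogen from a methyl group, cis to the dipole on the far carbon of the vinyl group, to the methylene end of a vinyl azomethine ylide, giving an N-methyl-1-aminodiene.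

The H2-C8 bond forms and the H2-C2 bond breaks. Along the chain, C2-C10 rises to a double bond, C1-C3 rises to a double bond, C10-C1 drops to a single bond and N5-C8 drops to a single bond.

Now let us split your question into parts. How high is the saddle point above the reactant? Does that height change with the kind of energy? Does it change with the method on the same structures? And what does the surrounding medium do to it?

A barrier needs a convention: energies are given in electronic energy at ωB97M-V/def2-TZVP//B3LYP-D3(BJ)/def2-SVP in the gas phase and a barrier is counted from the reactant at its lowest located minimum, unless something else is named. The calculation gives a barrier of 7.7 kcal/mol above the reactant at its lowest located minimum, in electronic energy at ωB97M-V/def2-TZVP//B3LYP-D3(BJ)/def2-SVP in the gas phase.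

Now walk through the kinds of energy, one term at a time. Zero-point energy is the vibrational energy that a molecule retains in its ground state. Including that term, the step shows a barrier of 6.0 kcal/mol above the reactant at its lowest located minimum, in electronic energy with zero-point energy at ωB97M-V/def2-TZVP//B3LYP-D3(BJ)/def2-SVP in the gas phase. Enthalpy comes next, with a barrier of 5.0 kcal/mol above the reactant at its lowest located minimum, in enthalpy at ωB97M-V/def2-TZVP//B3LYP-D3(BJ)/def2-SVP in the gas phase. Free energy then brings a barrier of 7.8 kcal/mol above the reactant at its lowest located minimum, in free energy (harmonic, 1 atm) at ωB97M-V/def2-TZVP//B3LYP-D3(BJ)/def2-SVP in the gas phase. With the low modes treated after Grimme, the step stands at a barrier of 7.2 kcal/mol above the reactant at its lowest located minimum, in free energy (low modes after Grimme, 1 atm) at ωB97M-V/def2-TZVP//B3LYP-D3(BJ)/def2-SVP in the gas phase. A change of standard state gives a barrier of 7.8 kcal/mol above the reactant at its lowest located minimum, in free energy (harmonic, 1 M) at ωB97M-V/def2-TZVP//B3LYP-D3(BJ)/def2-SVP in the gas phase, and with the low modes after Grimme, a barrier of 7.2 kcal/mol above the reactant at its lowest located minimum, in free energy (low modes after Grimme, 1 M) at ωB97M-V/def2-TZVP//B3LYP-D3(BJ)/def2-SVP in the gas phase.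

Next keep the geometries and vary the method. Level after level on the same structures (the saddle point and the minima on both sides, from B3LYP-D3(BJ)/def2-SVP), the barrier in electronic energy above the reactant at its lowest located minimum in the gas phase reads 6.5 kcal/mol at B3LYP-D3(BJ)/def2-SVP, 8.8 kcal/mol at B3LYP-D3(BJ)/def2-TZVP, 6.1 kcal/mol at M06-2X/6-31G(d), 6.7 kcal/mol at PBE0-D3(BJ)/def2-TZVP and 7.7 kcal/mol at ωB97M-V/def2-TZVP. Each method can also be set against the geometry's own level. Begin with the basis set alone: in electronic energy in the gas phase, the change from B3LYP-D3(BJ)/def2-SVP to B3LYP-D3(BJ)/def2-TZVP//B3LYP-D3(BJ)/def2-SVP raises the barrier, counted from the reactant at its lowest located minimum, by 2.3 kcal/mol. Two other functionals give further readings: in electronic energy in the gas phase, the change from B3LYP-D3(BJ)/def2-SVP to M06-2X/6-31G(d)//B3LYP-D3(BJ)/def2-SVP moves the barrier, counted from the reactant at its lowest located minimum, by 0.4 kcal/mol: the two values count as about the same, and in electronic energy in the gas phase, the change from B3LYP-D3(BJ)/def2-SVP to PBE0-D3(BJ)/def2-TZVP//B3LYP-D3(BJ)/def2-SVP moves the barrier, counted from the reactant at its lowest located minimum, by 0.2 kcal/mol: the two values count as about the same.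

Last comes the surrounding medium. Going from the gas phase to a conductor-like polarizable continuum model of acetonitrile at B3LYP-D3(BJ)/def2-SVP, in electronic energy, raises the barrier, counted from the reactant at its lowest located minimum, by 1.3 kcal/mol, and going from the gas phase to the SMD (solvation model based on density) continuum model of acetonitrile at B3LYP-D3(BJ)/def2-SVP, in electronic energy, raises the barrier, counted from the reactant at its lowest located minimum, by 1.3 kcal/mol. The second solvent brings two further readings: going from the gas phase to a conductor-like polarizable continuum model of toluene at B3LYP-D3(BJ)/def2-SVP, in electronic energy, moves the barrier, counted from the reactant at its lowest located minimum, by 0.7 kcal/mol: the two values count as about the same, and going from the gas phase to the SMD (solvation model based on density) continuum model of toluene at B3LYP-D3(BJ)/def2-SVP, in electronic energy, moves the barrier, counted from the reactant at its lowest located minimum, by 0.5 kcal/mol: the two values count as about the same.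

Where does the step lead? The path shows a reaction energy that comes to -20.3 kcal/mol between the minima at the two ends of the path, in electronic energy at B3LYP-D3(BJ)/def2-SVP in the gas phase. The calculation finds a reaction energy that comes to -25.5 kcal/mol between the minima at the two ends of the path, in electronic energy at ωB97M-V/def2-TZVP//B3LYP-D3(BJ)/def2-SVP in the gas phase.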